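`CC[C:1]#[N+:9][CH2-:2].C[C:3]#[C:8]c1cccc(F)c1`

Start with what the drawing gives you at the reacting atoms: an ethyl group on C1, a methylene end with two hydrogens at C2, a methyl group on C3, and a fluorophenyl group on C8, its fluorine meta to the ring carbon bonded to C8. Here is the step as drawn: `CC[C:1]#[N+:9][CH2-:2].C[C:3]#[C:8]c1cccc(F)c1>>CC[C:1]1=[N:9][CH2:2][C:3](C)=[C:8]1c1cccc(F)c1`. The step drawn here, read from left to right, is a 1,3-dipolar cycloaddition of a nitrile ylide to an alkyne.

What is the molecule on the left, then? It is `[CH2-:2][N+:9]#[C:1]CC`, and you read it as a chain of three atoms, C1, N9 and C2, with a formal plus on N9 and a formal minus on C2. And its partner? That is the alkyne `C[C:3]#[C:8]c1cccc(F)c1`, whose triple bond is C8-C3.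

What stands on the right? One molecule, `CC[C:1]1=[N:9][CH2:2][C:3](C)=[C:8]1c1cccc(F)c1`. Count its ring and you get five atoms: C1, C8, C3, C2 and N9.

Which bonds are new? There are two. C1-C8 forms, joining the ethyl-bearing carbon of the ylide to the aryl-bearing carbon of the alkyne. C2-C3 forms as well, joining the methylene end to the methyl-bearing carbon.

Is anything gone? Look at the multiple bonds. C8-C3 drops to a double bond, and the triple bond joining C1 to N9 is drawn as a double bond in the product. The two formal charges of the ylide are gone too, and N9 stands in the ring as a neutral nitrogen.

In this class two molecules become one; the geometries, the harmonic frequencies and the energies all come from one level, B3LYP-D3(BJ)/def2-SVP in the gas phase; both reaction energies are differences between the separate, relaxed molecules of the two sides, product side less reactant side; 298.15 K, every species an ideal gas at 1 atm. The correction of this step is +20.7 kcal/mol: its reaction energy is -90.1 kcal/mol in electronic energy and -69.4 kcal/mol in free energy. Two molecules end as one, so free motion has turned into vibration: the entropy term alone comes to +16.9 kcal/mol; the rest of the correction, +3.8 kcal/mol, is zero-point energy and thermal enthalpy. Over 22,021 computed steps of every class in which two molecules become one (up to 28 non-hydrogen atoms), the median of the corrections is +18.1 kcal/mol and four in five fall between +16.1 kcal/mol and +19.7 kcal/mol; where no class is known, add 18.1 kcal/mol to the electronic reaction energy and keep a margin of 2.0 kcal/mol. The margin is too narrow for some kinds of joining, though, whose correction is only about 15 kcal/mol. Set apart as this class, 296 counted steps show a median correction of +19.5 kcal/mol, with +18.7 kcal/mol to +20.5 kcal/mol for four in five; this step's own correction lies over that range. The class's rule gives a further step's reaction energy in free energy as its electronic reaction energy plus 19.5 kcal/mol, give or take 1.0 kcal/mol (how far that range reaches from its median); it is the correction's spread that the margin measures: how accurate the reaction energy is at this level is another matter. For this step the count of molecules alone leads to -72.0 kcal/mol, the calculation to -69.4 kcal/mol: a gap of 2.6 kcal/mol, outside the count's margin of 2.0 kcal/mol. With the class's median instead, -90.1 kcal/mol plus 19.5 kcal/mol makes -70.6 kcal/mol, 1.2 kcal/mol away from the computed -69.4 kcal/mol, outside the class's margin of 1.0 kcal/mol; here the class's rule comes nearer.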